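A: Here is the step as drawn: `C[C@H](c1ccc(F)cc1)[CH:3]=[O+:2][BH-:4](C)C>>C[C@H](c1ccc(F)cc1)[CH2:3][O:2][B:4](C)C`. Boron B4 carries two methyl groups and H4, and it is bonded to O2. The drawing puts a formal negative charge on B4 and a formal positive charge on O2.

B: And the carbon end?

A: C3 is double-bonded to O2 and carries one hydrogen. The carbon next to C3 bears a methyl group, a hydrogen and a fluorophenyl ring.

B: Which bonds have to change?

A: H4-C3 forms and B4-H4 breaks. C3-O2 drops to a single bond. The product side is drawn with no formal charges.

B: So how do you class it?

A: The step drawn here, read from left to right, is a hydride shift from boron to carbon in the Lewis adduct of a borane and a carbonyl compound.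

B: Where do the structures come from?

A: The saddle point and the minima on both sides were optimised at B3LYP-D3(BJ)/def2-SVP in gas phase. Every other level here is a single point on those geometries.

B: Two questions, then. How high is the barrier, and how far does the number differ from level to level?

A: What follows is electronic energy at B3LYP-D3(BJ)/def2-SVP in the gas phase wherever nothing else is named, with each barrier counted from the reactant at its lowest located minimum. The calculation gives a barrier of 13.6 kcal/mol in electronic energy above the reactant at its lowest located minimum at B3LYP-D3(BJ)/def2-SVP in the gas phase. Alongside it stands a reaction energy in electronic energy between the separate, relaxed molecules of the two sides at B3LYP-D3(BJ)/def2-SVP in the gas phase that comes to -45.9 kcal/mol.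

B: How high is the barrier at B3LYP/def2-SVP?

A: On those geometries the energies yield a barrier of 15.2 kcal/mol in electronic energy above the reactant at its lowest located minimum at B3LYP/def2-SVP//B3LYP-D3(BJ)/def2-SVP in the gas phase. For the two sides there is a reaction energy in electronic energy between the separate, relaxed molecules of the two sides at B3LYP/def2-SVP//B3LYP-D3(BJ)/def2-SVP in the gas phase that comes to -42.8 kcal/mol. At B3LYP-D3(BJ)/def2-SVP, in electronic energy, the D3(BJ) dispersion term lowers the barrier, counted from the reactant at its lowest located minimum, by 1.6 kcal/mol.

B: With the basis set changed and the rest kept, what comes out at B3LYP-D3(BJ)/6-31G(d)?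

A: Computed on the same structures, the step has a barrier of 13.1 kcal/mol in electronic energy above the reactant at its lowest located minimum at B3LYP-D3(BJ)/6-31G(d)//B3LYP-D3(BJ)/def2-SVP in the gas phase. With it goes a reaction energy in electronic energy between the separate, relaxed molecules of the two sides at B3LYP-D3(BJ)/6-31G(d)//B3LYP-D3(BJ)/def2-SVP in the gas phase that comes to -45.3 kcal/mol. In electronic energy in the gas phase, the change from B3LYP-D3(BJ)/def2-SVP to B3LYP-D3(BJ)/6-31G(d)//B3LYP-D3(BJ)/def2-SVP moves the barrier, counted from the reactant at its lowest located minimum, by 0.5 kcal/mol, which counts as about the same.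

B: With the first basis set and another functional, what is the barrier at PBE0-D3(BJ)/def2-SVP?

A: Those energies give a barrier of 12.7 kcal/mol in electronic energy above the reactant at its lowest located minimum at PBE0-D3(BJ)/def2-SVP//B3LYP-D3(BJ)/def2-SVP in the gas phase. Beside it comes a reaction energy in electronic energy between the separate, relaxed molecules of the two sides at PBE0-D3(BJ)/def2-SVP//B3LYP-D3(BJ)/def2-SVP in the gas phase that comes to -47.1 kcal/mol. In electronic energy in the gas phase, the change from B3LYP-D3(BJ)/def2-SVP to PBE0-D3(BJ)/def2-SVP//B3LYP-D3(BJ)/def2-SVP moves the barrier, counted from the reactant at its lowest located minimum, by 0.9 kcal/mol, which counts as about the same.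

B: And ωB97X-D/def2-SVP?

A: The saddle point there lies at a barrier of 13.5 kcal/mol in electronic energy above the reactant at its lowest located minimum at ωB97X-D/def2-SVP//B3LYP-D3(BJ)/def2-SVP in the gas phase. The two sides come with a reaction energy in electronic energy between the separate, relaxed molecules of the two sides at ωB97X-D/def2-SVP//B3LYP-D3(BJ)/def2-SVP in the gas phase that comes to -48.3 kcal/mol. In electronic energy in the gas phase, the change from B3LYP-D3(BJ)/def2-SVP to ωB97X-D/def2-SVP//B3LYP-D3(BJ)/def2-SVP moves the barrier, counted from the reactant at its lowest located minimum, by 0.1 kcal/mol, which counts as about the same.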